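Start with what the drawing gives you: `COC(=O)[C@@:7]12C[C@@H](C)[C@@H:8]([CH:9]=[CH:6]1)[O:2][C:1]2=O>>COC(=O)[C:7]1=[CH:6][CH:9]=[CH:8][C@H](C)C1.O=[C:1]=[O:2]`. Look at C7 on the left. It carries the methyl ester group, and its other neighbours are the carbonyl carbon C1, the alkene carbon C6 and a methylene carbon. Now look at C8. It carries the oxygen O2, and its other neighbours are the alkene carbon C9 and the carbon that bears the methyl group. You can see three bridges of two atoms each between C7 and C8: C1 and O2, then C6 and C9, then the methylene carbon with its methyl-bearing neighbour.

The step drawn here, read from left to right, is a retro-Diels-Alder loss of carbon dioxide from the bicyclic adduct of a 2-pyrone and an alkene.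

Two bonds break, C7-C1 and C8-O2, and that removes the whole bridge of C1 and O2, along with the carbonyl oxygen on C1. On the right you find those atoms as carbon dioxide, where O2-C1 rises to a double bond. The ring left behind has six carbon atoms, and the ester group and the methyl group stay on it. Within it, C7-C6 and C9-C8 rise to a double bond and C6-C9 drops to a single bond.

You need two conventions for what comes next. Barriers are counted from the minimum at the reactant end of the path; unless something else is named they are given in electronic energy, in the gas phase, at B3LYP-D3(BJ)/def2-SVP. By bond order is meant the Wiberg bond order in the IAO basis, by charge the IAO charge.

Where on the path does the transition state lie? The transition state lies at 51% of the stretch of the path in which the bonds change. And how far have the two breaking bonds come by then? The two breaking bonds have made 55% of their change in bond order at the transition state, on average: by that measure (under 40% early, over 60% late) it is central; where it lies on the way, in per cent of the stretch, is another measure. Do C7-C1 and C8-O2 change together, or one after the other? Along the path C8-O2 changes before C7-C1. Along the path the bonds change in one stage. Take C8-O2 now: C8-O2 has made half of its change by 39% of the stretch of the path in which the bonds change. Then take C7-C1: C7-C1 has made half of its change by 57% of that stretch.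

Now walk along the path and keep your eye on C7-C1 and C8-O2: at 50% of the stretch of the path in which the bonds change the electronic energy at B3LYP-D3(BJ)/def2-SVP in the gas phase is 29.0 kcal/mol above the minimum at the reactant end of the path, with C7-C1 at 1.83 Å (bond order 0.56), C8-O2 at 2.12 Å (0.30). How high is the climb? The calculation gives a barrier of 29.0 kcal/mol at B3LYP-D3(BJ)/def2-SVP in the gas phase, in electronic energy, above the minimum at the reactant end of the path. At a second level the same climb comes out as a barrier of 35.8 kcal/mol at ωB97M-V/def2-TZVP//B3LYP-D3(BJ)/def2-SVP in the gas phase, in electronic energy, above the minimum at the reactant end of the path.

Stay with C7-C1 and C8-O2 on the other side of the barrier: at 97% of the stretch of the path in which the bonds change the electronic energy at B3LYP-D3(BJ)/def2-SVP in the gas phase is 8.6 kcal/mol above the minimum at the reactant end of the path, with C7-C1 at 2.40 Å (bond order 0.08), C8-O2 at 2.41 Å (0.03). The point at 97% of that stretch is not the path's end: its energy stands 22.3 kcal/mol above the minimum at the product end of the path. For the step as a whole, you get a reaction energy of -13.7 kcal/mol at B3LYP-D3(BJ)/def2-SVP in the gas phase, in electronic energy, between the minima at the two ends of the path.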